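`[CH3:5][OH:3].COC[C:2](CC(C)C)=[O:6]>>[CH2:5]=[O:3].COC[C@H:2](CC(C)C)[OH:6]`

`[CH3:5][OH:3].COC[C:2](c1ccccc1Cl)=[O:6]>>[CH2:5]=[O:3].COC[C@@H:2](c1ccccc1Cl)[OH:6]`

The two reactions shown share their class: either one, taken from left to right as drawn, is an uncatalysed transfer of two hydrogens from an alcohol to a carbonyl group.

A single group separates the two reactions: C2 bears an isobutyl group in the isobutyl member and a 2-chlorophenyl group in the 2-chlorophenyl member. On the left-hand side of each stand methanol, with C5 bonded to O3 and H5 and with O3 bonded to H3, and a ketone whose carbonyl carbon C2 is double-bonded to O6 and also holds a methoxymethyl group. On the right-hand side stand formaldehyde and the secondary alcohol of that ketone. The right-hand side has two bonds absent from the left-hand side, H5-C2 and H3-O6; the bonds H5-C5 and O3-H3 are gone. C5-O3 rises to a double bond, and C2-O6 drops to a single bond. The changed group sits directly on C2, one of the atoms whose bonds change, on both sides of each reaction. It is bonded to C2 through a methylene carbon in the isobutyl member and through a ring carbon in the 2-chlorophenyl member, whose chlorine stands on the neighbouring ring carbon. On the right-hand side, C2 is a stereocentre, drawn as one configuration.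

Reactants and products keep the structures optimised at B3LYP-D3(BJ)/def2-SVP, at whichever level their energy is computed; right-hand side less left-hand side, taken between the separate, relaxed molecules of the two sides: that is either member's reaction energy; what is compared throughout is the electronic reaction energy in the gas phase; a difference of 1.0 kcal/mol or less is too close to call; above that, the lower reaction energy is the more negative or less positive one.

The isobutyl member has a reaction energy of 5.8 kcal/mol at B3LYP-D3(BJ)/def2-SVP, the 2-chlorophenyl member one of 1.7 kcal/mol: the 2-chlorophenyl member is lower in reaction energy by 4.1 kcal/mol.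

The isobutyl member's reaction energy at B3LYP-D3(BJ)/def2-TZVP amounts to 7.6 kcal/mol, the 2-chlorophenyl member's to 3.4 kcal/mol: the 2-chlorophenyl member is lower in reaction energy by 4.2 kcal/mol.

The difference, the 2-chlorophenyl member's reaction energy less the isobutyl member's, is itself a reaction energy: that of a formal exchange, the 2-chlorophenyl member's reaction run forwards and the isobutyl member's run backwards.

From B3LYP-D3(BJ)/def2-SVP to B3LYP-D3(BJ)/def2-TZVP, +1.8 kcal/mol is the shift of the isobutyl member's reaction energy and +1.7 kcal/mol that of the 2-chlorophenyl member's; the difference reads -4.1 kcal/mol at B3LYP-D3(BJ)/def2-SVP and -4.2 kcal/mol at B3LYP-D3(BJ)/def2-TZVP and so changes by 0.1 kcal/mol.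

In this class, where 249 pairs of 225 reactions are counted, signs aside, the median is 1.0 kcal/mol for a reaction energy's shift and 0.4 kcal/mol for a difference's change, and 0.8 kcal/mol bounds the change in eight pairs out of ten; ranking is possible at B3LYP-D3(BJ)/def2-SVP for 157 pairs: at B3LYP-D3(BJ)/def2-TZVP the ranking comes out the same in 146, opposite in none, too close to call in 11; this pair was itself counted.

If the pair is a new one of this class, carry the difference at B3LYP-D3(BJ)/def2-SVP over unchanged; eight times out of ten the difference at B3LYP-D3(BJ)/def2-TZVP lies within 0.8 kcal/mol of that; of the 157 ranked pairs the ranking survives in 146; one reaction energy alone shifts by 1.0 kcal/mol in the median, at least double the 0.4 kcal/mol of a difference; what is measured is the change of level, not the error of either level.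

The rule, applied to this pair, misses by 0.1 kcal/mol, within the 0.8 kcal/mol allowed; the 2-chlorophenyl member stays the lower member, at B3LYP-D3(BJ)/def2-SVP and at B3LYP-D3(BJ)/def2-TZVP.

How often such an estimate holds was counted on some computed cases of the class; for further cases it may hold less often.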